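The question: trace the step `COC(=O)C[N-:2]/[N+:8](C)=[N:7]/C.C[CH:1]=[CH2:5]>>COC(=O)C[N:2]1[N:8](C)[N:7](C)[CH2:5][C@@H:1]1C` along its path, and state how high its barrier is and where its transition state lies.

The three-nitrogen partner `COC(=O)C[N-:2]/[N+:8](C)=[N:7]/C` is a chain N2, N8, N7. N2 is the end with the formal negative charge; it carries a methylene group, and that methylene group carries the methyl ester group, so the carbonyl carbon of the ester stands two bonds from N2. N8 is the middle atom, with the formal positive charge and a methyl group. N7 is the other end, joined to N8 by the drawn double bond, and it carries a methyl group as well. The alkene `C[CH:1]=[CH2:5]` has a methyl group and one hydrogen on C1, and two hydrogens on C5. The product `COC(=O)C[N:2]1[N:8](C)[N:7](C)[CH2:5][C@@H:1]1C` is a five-membered ring of N2, N8, N7, C5 and C1, and it carries no formal charges. Every substituent stays where it stood: the ester-bearing methylene group on N2, and methyl groups on N8, N7 and C1.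

Two bonds form, N7-C5 and N2-C1. N7-N8 drops to a single bond, and C5-C1 drops to a single bond. N8 stands between N2 and N7 in the ring. The step drawn here, read from left to right, is a 1,3-dipolar cycloaddition of an azimine to an alkene.

The structures leave open the height of the barrier and the place of the transition state. For the numbers, unless something else is named, an energy here is an electronic energy at B3LYP-D3(BJ)/def2-SVP in the gas phase, and a barrier is counted from the complex of the two partners. In addition, bond orders are Wiberg bond orders in the IAO basis and charges are IAO charges. The path has a single stage.

The atom pairs to watch are N7 with C5 and N2 with C1. In the calculation, at 2% of the stretch of the path in which the bonds change the electronic energy at B3LYP-D3(BJ)/def2-SVP in the gas phase is 5.4 kcal/mol above the complex of the two partners, with N7-C5 at 2.72 Å (bond order 0.05), N2-C1 at 2.66 Å (0.05).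

How high is the barrier? The calculation gives a 13.2 kcal/mol barrier in electronic energy above the complex of the two partners at B3LYP-D3(BJ)/def2-SVP in the gas phase. Beside it stands a 16.7 kcal/mol barrier in electronic energy above the complex of the two partners at ωB97M-V/def2-TZVP//B3LYP-D3(BJ)/def2-SVP in the gas phase.

Where does the transition state lie? The transition state lies at 53% of the stretch of the path in which the bonds change.

How far have the bond changes come there? Judged by how far the bond changes have come, the transition state is early.

At that place the pairs to read are again N7 with C5 and N2 with C1. At 53% of the stretch of the path in which the bonds change the electronic energy at B3LYP-D3(BJ)/def2-SVP in the gas phase is 13.2 kcal/mol above the complex of the two partners, with N7-C5 at 2.11 Å (bond order 0.39), N2-C1 at 2.14 Å (0.36).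

Finally, at 53% of that stretch the path is not yet at its end: the energy there lies 41.8 kcal/mol above the minimum at the product end of the path. The step has a -28.6 kcal/mol reaction energy in electronic energy between the minima at the two ends of the path at B3LYP-D3(BJ)/def2-SVP in the gas phase.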